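`C[C:6](=[O:4])[CH:1]=[C:7]=[O:5].C/[CH:8]=[N:2]/C`

Put yourself in the forecaster's seat, with nothing but the two drawings in front of you. The forecaster thought at once of the central ketene carbon, C7, as the place where a nucleophile should strike. The forecaster reasoned that the lone pair on the imine nitrogen, N2, should be the one to strike it. It reasoned that the contact between C7 and N2 should therefore be appreciably shortened at the transition state, while O4 and C8 should still stand apart at a greater distance. The forecaster pictured the geometry as the beginning of an addition to the ketene. What about the height of the climb? The forecaster argued that ketenes should take up nucleophiles with little reorganisation, so the barrier should be low. It thought that the methyl groups on the imine would add some cost, but that they would also make the nitrogen a better donor. The forecaster concluded that the transition state should lie early on the path, since the one bond would be only partly made and the other hardly started.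

Now read the drawings with me before any number comes in. The reaction is `C[C:6](=[O:4])[CH:1]=[C:7]=[O:5].C/[CH:8]=[N:2]/C>>C[C:6]1=[CH:1][C:7](=[O:5])[N:2](C)[C@H:8](C)[O:4]1`. To keep the names straight, partner A is `C[C:6](=[O:4])[CH:1]=[C:7]=[O:5]`, which bears C1, O4, O5, C6 and C7, and partner B is `C/[CH:8]=[N:2]/C`, which bears N2 and C8. Two new bonds are needed: O4-C8 forms and C7-N2 forms. With them a six-membered ring closes, holding one oxygen and one nitrogen. In the drawn product O4-C6 drops to a single bond, and C6-C1 rises to a double bond. C1-C7 drops to a single bond, and C8-N2 drops to a single bond as well.

Where do the two partners stand at the saddle point? Start with the nitrogen contact. The optimised structure has C7-N2 measuring 2.45 Å at the transition state. On this distance, the forecast of 1.98 Å for C7-N2 is 0.47 Å shorter than the calculated value. For scale, the finished ring has C7-N2 measuring 1.39 Å at the product end of the path.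

And the oxygen contact? In the same structure you find O4-C8 measuring 3.02 Å at the transition state. The forecast of 2.40 Å for O4-C8 is 0.62 Å shorter than the calculated value. In the ring this bond ends as O4-C8 measuring 1.43 Å at the product end of the path.

What moves when the system crosses the saddle point? The vibrational analysis shows a single imaginary frequency of 86i cm-1. Within that mode, of the stretching of the two forming bonds in the imaginary mode, C7-N2 makes up 98%, and of the stretching of the two forming bonds in the imaginary mode, O4-C8 makes up 2%.

How much bonding is there at these distances? A word on definitions comes before the answer: bond orders are Wiberg bond orders in the IAO basis and charges are IAO charges, at B3LYP-D3(BJ)/def2-SVP. With that settled, C7-N2 has covered 10% of the way to its product bond order at the transition state, and O4-C8 has covered 0% of the way to its product bond order. Averaged over the pair, the two forming bonds have made 5% of their change in bond order on average. Has any charge moved between the molecules? It has: partner B has given up 0.11 e of charge at the transition state. As to where the saddle point sits on the path, the blind forecast that the transition state would be early holds: the transition state is early.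

That leaves the energy, and you need the convention for it: barriers are counted from the separated molecules; unless something else is named they are given in electronic energy, in the gas phase, at ωB97M-V/def2-TZVP//B3LYP-D3(BJ)/def2-SVP. Look at what the deformation costs, partner by partner: the electronic distortion energy of partner A at B3LYP-D3(BJ)/def2-SVP in the gas phase, 5.6 kcal/mol, is larger than that of partner B, 0.5 kcal/mol. Against these costs the calculation sets an electronic interaction energy of -11.3 kcal/mol between the two distorted partners at the transition state at B3LYP-D3(BJ)/def2-SVP in the gas phase. At the level of the geometry itself, the climb comes out as a barrier of -5.1 kcal/mol in electronic energy above the separated molecules at B3LYP-D3(BJ)/def2-SVP in the gas phase. Where does the whole step end? The ring closure comes with a -38.3 kcal/mol reaction energy in electronic energy between the separate, relaxed molecules of the two sides at ωB97M-V/def2-TZVP//B3LYP-D3(BJ)/def2-SVP in the gas phase. And how high is the saddle point itself? The computed answer is a barrier of -0.5 kcal/mol in electronic energy above the separated molecules at ωB97M-V/def2-TZVP//B3LYP-D3(BJ)/def2-SVP in the gas phase. Set against that figure, the blind forecast of 11.0 kcal/mol for the barrier in electronic energy above the separated molecules at ωB97M-V/def2-TZVP//B3LYP-D3(BJ)/def2-SVP in the gas phase lies 11.5 kcal/mol over the calculated value.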